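`N/[CH:1]=[CH:8]\[C:3](N)(O)[OH:9]`

Start with the groups you can read off the drawing: C1 carries an amino group and a hydrogen and is double-bonded to C8, which carries one hydrogen, and next to C8 stands C3, with an amino group and two hydroxyl groups, one of them the O9 hydroxyl. The step is `N/[CH:1]=[CH:8]\[C:3](N)(O)[OH:9]>>N[CH:1]1[CH:8]([OH:9])[C:3]1(N)O`. A carbon-carbon bond forms, a carbon-oxygen bond forms, a carbon-oxygen bond breaks and a carbon-carbon double bond becomes a single bond: this step and the other members of its class, steps that start from one molecule, taken from a public data set and computed anew, share this pattern of bonds. The sorting looks at the changing bonds and at which of them share an atom, at nothing beyond in the molecule; the members hold up to 10 non-hydrogen atoms.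

What is the reactant, then? It is an open chain of three carbons, C1, C8 and C3, with its one double bond at the C1 end and no hydrogen on C3. Which bonds have to change? Two bonds form and one breaks, and the double bond is involved as well. C3-O9 breaks, and the same oxygen takes a place on the neighbouring carbon: C8-O9 forms. C3-C1 forms, a new bond between the two ends of the chain. C8-C1 drops to a single bond. At the saddle point the reacting atoms form a ring of four atoms. And what do you get? A three-membered carbon ring of C1, C8 and C3, where C8 now bears the O9 hydroxyl group and C3 bears one amino group and one hydroxyl group.

Barriers from the minimum at the reactant end of the path, in electronic energy, in the gas phase, on geometries optimised at B3LYP-D3(BJ)/def2-SVP. From B3LYP-D3(BJ)/def2-SVP to ωB97M-V/def2-TZVP this step's barrier goes from 57.4 kcal/mol to 60.5 kcal/mol: by +3.1 kcal/mol. In its class, 125 steps computed alike, the same change comes to +0.1 kcal/mol in the median and to between -1.9 kcal/mol and +3.1 kcal/mol in eight of ten: this step lies at the upper edge of that span. In the median the class hardly moves, by +0.1 kcal/mol: what matters is the allowance; the barrier at ωB97M-V/def2-TZVP of a next step computed alike is estimated by its barrier at B3LYP-D3(BJ)/def2-SVP with the class's median added, give or take 3.0 kcal/mol: in the class itself that held for eight of ten or more of the steps. This step's own barriers, 57.4 kcal/mol at B3LYP-D3(BJ)/def2-SVP and 60.5 kcal/mol at ωB97M-V/def2-TZVP, differ by 3.1 kcal/mol; the class's median added gives a sum of 57.5 kcal/mol, 3.0 kcal/mol away: within the allowance. The 125 steps counted include this step.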